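In `CC(C)(C)[S-:6]` the sulfur S6 carries the negative charge and is bonded to a single carbon, the central carbon of a tert-butyl group with its three methyl groups. In `C=C[CH2:4][Cl:3]` the chlorine Cl3 sits on the methylene carbon C4, and C4 has a vinyl group as its other carbon neighbour. C4 bears two hydrogens.

The products are the thioether `C=C[CH2:4][S:6]C(C)(C)C` and the chloride ion `[Cl-:3]`. Comparing the two sides of `CC(C)(C)[S-:6].C=C[CH2:4][Cl:3]>>C=C[CH2:4][S:6]C(C)(C)C.[Cl-:3]`, two bonds change. S6-C4 forms. C4-Cl3 breaks. The negative charge drawn on sulfur at the start is drawn on chlorine at the end. The double bond of the vinyl group and the tert-butyl skeleton are drawn the same on both sides.

That leaves several things open. Is there an intermediate on the way, or does the exchange at C4 happen in a single passage? Where on the path does the transition state lie? How high is it? And at what point of the path has each of the two bonds gone through the middle of its change?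

Two conventions are needed for what comes next. On the energies, energies are given in electronic energy at B3LYP-D3(BJ)/ma-def2-SVP (with p functions on hydrogen) in a conductor-like polarizable continuum model of acetonitrile, unless something else is named, and a barrier is counted from the complex of the two partners; the geometries were optimised in that medium too. On the bonds, bond orders are Wiberg bond orders in the IAO basis and charges are IAO charges.

The number of passages is the opening question, and in the calculation the path runs in one stage.

Now to the reactant end of the path, where the things to look at are the distance from sulfur to the methylene carbon and the state of the bond to chlorine. 1% into the stretch of the path in which the bonds change, the electronic energy at B3LYP-D3(BJ)/ma-def2-SVP (with p functions on hydrogen) in a conductor-like polarizable continuum model of acetonitrile stands at 4.0 kcal/mol above the complex of the two partners; S6-C4 is 3.14 Å long (bond order 0.06), C4-Cl3 is 1.90 Å long (0.85).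

Where does the top of the energy profile come? According to the computed path, the transition state comes at 28% of the stretch of the path in which the bonds change. Set against the whole course of the bond changes, judged by how far the bond changes have come, the transition state is early.

What do the atoms around C4 look like at that place? 28% into the stretch of the path in which the bonds change, the electronic energy at B3LYP-D3(BJ)/ma-def2-SVP (with p functions on hydrogen) in a conductor-like polarizable continuum model of acetonitrile stands at 6.2 kcal/mol above the complex of the two partners; S6-C4 is 2.87 Å long (bond order 0.22), C4-Cl3 is 2.18 Å long (0.57).

The next matter is the progress of each bond on its own scale. For the bond to sulfur, S6-C4 reaches half of its change at 52% of the stretch of the path in which the bonds change. For the bond to chlorine, C4-Cl3 reaches half of its change at 35% of that stretch.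

Beyond both of these marks lies the product side, and there the quantities to read are the contact of chlorine with C4, the length of the bond from sulfur, and the energy relative to the starting complex. 73% into the stretch of the path in which the bonds change, the electronic energy at B3LYP-D3(BJ)/ma-def2-SVP (with p functions on hydrogen) in a conductor-like polarizable continuum model of acetonitrile stands at 8.2 kcal/mol below the complex of the two partners; S6-C4 is 2.36 Å long (bond order 0.72), C4-Cl3 is 2.71 Å long (0.09).

How high, finally, is the passage? The path's own level yields a barrier of 6.2 kcal/mol in electronic energy above the complex of the two partners at B3LYP-D3(BJ)/ma-def2-SVP (with p functions on hydrogen) in a conductor-like polarizable continuum model of acetonitrile. A single-point energy on the same geometries yields a barrier of 12.6 kcal/mol in electronic energy above the complex of the two partners at ωB97M-V/def2-TZVP//B3LYP-D3(BJ)/ma-def2-SVP (with p functions on hydrogen) in a conductor-like polarizable continuum model of acetonitrile.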